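In the nitrone `[CH2:5]=[N+:2]([O-:6])C1CC1`, a cyclopropyl group sits on N2, which also carries O6 and the unsubstituted methylene end C5. N2 bears a formal positive charge and O6 a formal negative charge. The alkyne `CC[C:1]#[C:9]C(C)=O` has an ethyl group on C1 and an acetyl group on C9. The reaction as drawn joins the two: `C1CC1[N+:2](=[CH2:5])[O-:6].CC[C:1]#[C:9]C(C)=O>>CC[C:1]1=[C:9](C(C)=O)[CH2:5][N:2](C2CC2)[O:6]1`. As drawn, from left to right, this step is a 1,3-dipolar cycloaddition of a nitrone to an alkyne. Two bonds form, C5-C9 and O6-C1, and a ring of five atoms closes through C1, C9, C5, N2 and O6. C5-N2 drops to a single bond, and the triple bond between C9 and C1 appears as a ring double bond in the product.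

From the structures one would expect the unsubstituted nitrone carbon to react readily. The forecaster reasoned that the conjugating acetyl group would narrow the frontier orbital gap of the alkyne. The forecaster reasoned that exchanging pi bonds for two new single bonds would make the step strongly exothermic. It thought a conjugated ketone on the new ring would add to that. It expected bare electronic energies to show this descent even more strongly.

The height of the saddle point can be quoted in several forms, all for one structure. Unless something else is named, barriers are counted from the separated molecules and given in electronic energy, in the gas phase, at ωB97M-V/def2-TZVP//B3LYP-D3(BJ)/def2-SVP. The calculation finds a barrier of 9.5 kcal/mol in electronic energy above the separated molecules at ωB97M-V/def2-TZVP//B3LYP-D3(BJ)/def2-SVP in the gas phase. The blind forecast of 10.0 kcal/mol for the barrier in electronic energy above the separated molecules at ωB97M-V/def2-TZVP//B3LYP-D3(BJ)/def2-SVP in the gas phase came out 0.5 kcal/mol too high, which counts as a hit.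

Zero-point energy comes next, with a barrier of 10.8 kcal/mol in electronic energy with zero-point energy above the separated molecules at ωB97M-V/def2-TZVP//B3LYP-D3(BJ)/def2-SVP in the gas phase. Going from electronic energy to electronic energy with zero-point energy at B3LYP-D3(BJ)/def2-SVP in the gas phase raises the barrier, counted from the separated molecules, by 1.3 kcal/mol. The enthalpy of activation is the heat content of the saddle point minus that of the separated molecules, with zero-point and thermal energy counted on both sides. For this saddle point it comes out as a barrier of 10.3 kcal/mol in enthalpy above the separated molecules at ωB97M-V/def2-TZVP//B3LYP-D3(BJ)/def2-SVP in the gas phase. Going from electronic energy to enthalpy at B3LYP-D3(BJ)/def2-SVP in the gas phase moves the barrier, counted from the separated molecules, by 0.8 kcal/mol: the two values count as about the same.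

Free energy follows, and the harmonic treatment yields a barrier of 24.2 kcal/mol in free energy (harmonic, 1 atm) above the separated molecules at ωB97M-V/def2-TZVP//B3LYP-D3(BJ)/def2-SVP in the gas phase. Grimme's treatment of the low modes brings a barrier of 24.6 kcal/mol in free energy (low modes after Grimme, 1 atm) above the separated molecules at ωB97M-V/def2-TZVP//B3LYP-D3(BJ)/def2-SVP in the gas phase. A change of standard state gives the harmonic figure as a barrier of 22.3 kcal/mol in free energy (harmonic, 1 M) above the separated molecules at ωB97M-V/def2-TZVP//B3LYP-D3(BJ)/def2-SVP in the gas phase. With both choices made, the saddle point stands at a barrier of 22.7 kcal/mol in free energy (low modes after Grimme, 1 M) above the separated molecules at ωB97M-V/def2-TZVP//B3LYP-D3(BJ)/def2-SVP in the gas phase.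

The functional and basis set can also be exchanged on fixed structures. Keeping the structures of the saddle point and of the minima on both sides as B3LYP-D3(BJ)/def2-SVP gave them, the barrier in electronic energy above the separated molecules in the gas phase is 4.8 kcal/mol at B3LYP-D3(BJ)/def2-SVP, 11.0 kcal/mol at M06-2X/def2-TZVP, 11.6 kcal/mol at ωB97X-D/def2-TZVP and 9.5 kcal/mol at ωB97M-V/def2-TZVP. Level by level, in electronic energy in the gas phase, the change from B3LYP-D3(BJ)/def2-SVP to M06-2X/def2-TZVP//B3LYP-D3(BJ)/def2-SVP raises the barrier, counted from the separated molecules, by 6.2 kcal/mol, and in electronic energy in the gas phase, the change from B3LYP-D3(BJ)/def2-SVP to ωB97X-D/def2-TZVP//B3LYP-D3(BJ)/def2-SVP raises the barrier, counted from the separated molecules, by 6.8 kcal/mol.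

Two continuum solvents come last, each in two models. In the first, at B3LYP-D3(BJ)/def2-SVP, in electronic energy, a conductor-like polarizable continuum model of acetonitrile in place of the gas phase raises the barrier, counted from the separated molecules, by 3.3 kcal/mol, and at B3LYP-D3(BJ)/def2-SVP, in electronic energy, the SMD (solvation model based on density) continuum model of acetonitrile in place of the gas phase raises the barrier, counted from the separated molecules, by 3.2 kcal/mol. In the second, at B3LYP-D3(BJ)/def2-SVP, in electronic energy, a conductor-like polarizable continuum model of toluene in place of the gas phase raises the barrier, counted from the separated molecules, by 1.7 kcal/mol, and at B3LYP-D3(BJ)/def2-SVP, in electronic energy, the SMD (solvation model based on density) continuum model of toluene in place of the gas phase raises the barrier, counted from the separated molecules, by 2.5 kcal/mol.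

The path ends on a reaction energy that comes to -47.9 kcal/mol in electronic energy between the minima at the two ends of the path at ωB97M-V/def2-TZVP//B3LYP-D3(BJ)/def2-SVP in the gas phase. The same two minima show a reaction energy that comes to -45.2 kcal/mol in electronic energy between the minima at the two ends of the path at B3LYP-D3(BJ)/def2-SVP in the gas phase. The step delivers a reaction energy that comes to -58.5 kcal/mol in electronic energy between the separate, relaxed molecules of the two sides at ωB97M-V/def2-TZVP//B3LYP-D3(BJ)/def2-SVP in the gas phase. The blind forecast of -50.0 kcal/mol for the reaction energy in electronic energy between the separate, relaxed molecules of the two sides at ωB97M-V/def2-TZVP//B3LYP-D3(BJ)/def2-SVP in the gas phase came out 8.5 kcal/mol too high.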